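Notes to self on the elimination from `COC(=O)[C@@H:9]([CH3:3])[O:1][C:4](SC)=[S:2]`. Reading the drawing: C9 carries the methyl ester group, the methyl carbon C3 with H3 on it, and O1. O1 is tied to C4, and C4 in turn holds a methylthio group and the doubly bonded S2. So the thiocarbonyl sulfur and a methyl hydrogen sit at the two ends of one short chain: S2, C4, O1, C9, C3, H3.

The whole step is `COC(=O)[C@@H:9]([CH3:3])[O:1][C:4](SC)=[S:2]>>COC(=O)[CH:9]=[CH2:3].CS[C:4](=[O:1])[SH:2]`. H3-S2 forms, H3-C3 breaks and C9-O1 breaks. C3-C9 rises to a double bond, O1-C4 rises to a double bond, and C4-S2 drops to a single bond. What leaves is the acrylate `C=CC(=O)OC` plus `CSC(=O)S`. At the saddle point the reacting atoms form a ring of six atoms, and the methyl ester's carbonyl group is s-cis to the forming C3-C9 double bond, as the calculation labels it.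

The saddle point and the minima on both sides were optimised at B3LYP-D3(BJ)/def2-SVP; every other level below is a single point on those structures. Convention for these notes: energies are given in electronic energy at B3LYP-D3(BJ)/def2-SVP in the gas phase, unless something else is named, and a barrier is counted from the reactant at its lowest located minimum.

Open questions. How high is the barrier at the geometry's own level? What does each of the other levels do to that number? What does the dispersion term alone do?

Shifts come ahead of the absolute values. Dispersion term: at B3LYP-D3(BJ)/def2-SVP, in electronic energy, the D3(BJ) dispersion term moves the barrier, counted from the reactant at its lowest located minimum, by 0.3 kcal/mol, which counts as about the same. Same functional name with the triple-zeta basis set: going from B3LYP-D3(BJ)/def2-SVP to B3LYP-D3(BJ)/def2-TZVP//B3LYP-D3(BJ)/def2-SVP, in electronic energy in the gas phase, lowers the barrier, counted from the reactant at its lowest located minimum, by 1.2 kcal/mol. Then the Minnesota one: going from B3LYP-D3(BJ)/def2-SVP to M06-2X/def2-TZVP//B3LYP-D3(BJ)/def2-SVP, in electronic energy in the gas phase, raises the barrier, counted from the reactant at its lowest located minimum, by 9.5 kcal/mol. Then the remaining level: going from B3LYP-D3(BJ)/def2-SVP to PBE0-D3(BJ)/def2-TZVP//B3LYP-D3(BJ)/def2-SVP, in electronic energy in the gas phase, raises the barrier, counted from the reactant at its lowest located minimum, by 2.2 kcal/mol.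

Now the barriers themselves: with the saddle point and the minima on both sides kept as optimised at B3LYP-D3(BJ)/def2-SVP, the barrier in electronic energy above the reactant at its lowest located minimum in the gas phase comes to 37.9 kcal/mol at B3LYP-D3(BJ)/def2-SVP, 37.5 kcal/mol at B3LYP/def2-SVP, 36.7 kcal/mol at B3LYP-D3(BJ)/def2-TZVP, 47.4 kcal/mol at M06-2X/def2-TZVP and 40.1 kcal/mol at PBE0-D3(BJ)/def2-TZVP.

Reaction energies, kept apart from the barriers. The geometry's own level has a 13.6 kcal/mol reaction energy in electronic energy between the separate, relaxed molecules of the two sides at B3LYP-D3(BJ)/def2-SVP in the gas phase. With the dispersion term left off, the computed value is a 7.1 kcal/mol reaction energy in electronic energy between the separate, relaxed molecules of the two sides at B3LYP/def2-SVP//B3LYP-D3(BJ)/def2-SVP in the gas phase. Next in the list stands an 8.2 kcal/mol reaction energy in electronic energy between the separate, relaxed molecules of the two sides at B3LYP-D3(BJ)/def2-TZVP//B3LYP-D3(BJ)/def2-SVP in the gas phase. After that I have a 13.0 kcal/mol reaction energy in electronic energy between the separate, relaxed molecules of the two sides at M06-2X/def2-TZVP//B3LYP-D3(BJ)/def2-SVP in the gas phase. The closing entry is a 13.2 kcal/mol reaction energy in electronic energy between the separate, relaxed molecules of the two sides at PBE0-D3(BJ)/def2-TZVP//B3LYP-D3(BJ)/def2-SVP in the gas phase.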